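`N#C[C:3]#[N+:2][O-:9].CC(=O)/[CH:8]=[CH:4]/N(C)C`

Start with the ring, and take nothing about it on trust. Five atoms carry the whole change: C3, N2 and O9 of `N#C[C:3]#[N+:2][O-:9]`, and C4 and C8 of `CC(=O)/[CH:8]=[CH:4]/N(C)C`. In the nitrile oxide, C3 bears a cyano group and is drawn with a triple bond to N2, which holds the positive formal charge; O9 holds the negative one. In the other partner, C4 bears the dimethylamino group and C8 the acetyl group, and the two carbons are drawn with a double bond between them. The product is `CC(=O)[C@H:8]1[O:9][N:2]=[C:3](C#N)[C@@H:4]1N(C)C`, a ring of five members as drawn.

What must happen can be read from these drawings. C3-C4 forms and O9-C8 forms, so two bonds form and the ring closes. C3-N2 drops to a double bond, and C4-C8 drops to a single bond. In the transition state, the acetyl carbonyl group is s-cis to the reacting C4-C8 double bond. The bond changes are all the drawings settle.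

Several things remain open. Does the path run through one stage or through several? Where in the stretch of bond changes does the transition state lie? How far has each new bond come at a given point? How high is the climb?

To speak of how far a bond has come, a yardstick is needed: bond orders are Wiberg bond orders in the IAO basis. To speak of heights, a convention is needed as well: energies are given in electronic energy at B3LYP-D3(BJ)/def2-SVP in the gas phase, unless something else is named, and a barrier is counted from the complex of the two partners.

The count of stages comes before everything else, and here the path runs in one stage.

Now to the reactant end of the stretch. What needs to be known there is how far C3 stands from C4, how far O9 stands from C8, and what the energy already is. In the calculation, 3% into the stretch of the path in which the bonds change, the electronic energy at B3LYP-D3(BJ)/def2-SVP in the gas phase stands at 14.7 kcal/mol above the complex of the two partners; C3-C4 is 2.52 Å long (bond order 0.07), O9-C8 is 2.53 Å long (0.05).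

The next thing to ask is where the top lies. According to the computed path, the transition state comes at 37% of the stretch of the path in which the bonds change. A position alone does not say what kind of transition state this is, and for that the bond changes themselves are weighed: judged by how far the bond changes have come, the transition state is early.

And the two new bonds, taken one at a time? For the carbon-carbon bond, C3-C4 reaches half of its change at 48% of the stretch of the path in which the bonds change. For the oxygen-carbon bond, O9-C8 reaches half of its change at 56% of that stretch.

Beyond both of these marks, the same three things are worth looking at again on the product side: the two distances in the closing ring, their bond orders, and the energy. At that place, 76% into the stretch of the path in which the bonds change, the electronic energy at B3LYP-D3(BJ)/def2-SVP in the gas phase stands at 5.3 kcal/mol above the complex of the two partners; C3-C4 is 1.71 Å long (bond order 0.80), O9-C8 is 1.85 Å long (0.66).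

The height of the climb is the question left. The path's own top amounts to a 21.9 kcal/mol barrier in electronic energy above the complex of the two partners at B3LYP-D3(BJ)/def2-SVP in the gas phase. A sceptic asks for a second opinion on the same geometries, and the second treatment returns a 24.0 kcal/mol barrier in electronic energy above the complex of the two partners at ωB97M-V/def2-TZVP//B3LYP-D3(BJ)/def2-SVP in the gas phase.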